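In `N#C[C:5]#[N+:1][O-:9]` a cyano group sits on C5, which is triply bonded to the positively charged N1, and N1 carries the negatively charged O9. In `CC/[CH:8]=[CH:3]/[N+](=O)[O-]` the double bond C3-C8 bears a nitro group on C3 and an ethyl group on C8, on opposite sides of the double bond as drawn. The product `CC[C@@H:8]1[O:9][N:1]=[C:5](C#N)[C@H:3]1[N+](=O)[O-]` is a five-membered ring. To reach it, C5-C3 forms and O9-C8 forms. As drawn, C5-N1 drops to a double bond and C3-C8 drops to a single bond. The nitro-bearing carbon thus ends up next to the cyano-bearing carbon, and the ethyl-bearing carbon is joined to oxygen. At the saddle point the reacting atoms form a ring of five atoms.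

The saddle point and the minima on both sides were optimised at B3LYP-D3(BJ)/def2-SVP in the gas phase; every other level enters as a single point on those geometries. How high is the barrier at the level of the optimisation, and how far does the number differ when another level is applied to the same structures? A convention is needed for all energies: barriers are counted from the separated molecules; unless something else is named they are given in electronic energy, in the gas phase, at B3LYP-D3(BJ)/def2-SVP.

For the approach of the two molecules the optimisation level gives a 10.8 kcal/mol barrier in electronic energy above the separated molecules at B3LYP-D3(BJ)/def2-SVP in the gas phase. The ring closure is accompanied by a reaction energy in electronic energy between the separate, relaxed molecules of the two sides at B3LYP-D3(BJ)/def2-SVP in the gas phase that comes to -38.6 kcal/mol.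

The next level keeps the name of the density functional and carries another basis set. The calculation finds an 8.7 kcal/mol barrier in electronic energy above the separated molecules at B3LYP-D3(BJ)/6-31G(d)//B3LYP-D3(BJ)/def2-SVP in the gas phase. As for the shift, going from B3LYP-D3(BJ)/def2-SVP to B3LYP-D3(BJ)/6-31G(d)//B3LYP-D3(BJ)/def2-SVP, in electronic energy in the gas phase, lowers the barrier, counted from the separated molecules, by 2.1 kcal/mol.

What does a second hybrid with the basis set of the optimisation give? The single points yield an 11.3 kcal/mol barrier in electronic energy above the separated molecules at PBE0-D3(BJ)/def2-SVP//B3LYP-D3(BJ)/def2-SVP in the gas phase. Set against the level of the geometries, going from B3LYP-D3(BJ)/def2-SVP to PBE0-D3(BJ)/def2-SVP//B3LYP-D3(BJ)/def2-SVP, in electronic energy in the gas phase, moves the barrier, counted from the separated molecules, by 0.4 kcal/mol, which counts as about the same.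

Two levels with a triple-zeta basis set remain. One of them returns a 14.0 kcal/mol barrier in electronic energy above the separated molecules at ωB97M-V/def2-TZVP//B3LYP-D3(BJ)/def2-SVP in the gas phase. In this case going from B3LYP-D3(BJ)/def2-SVP to ωB97M-V/def2-TZVP//B3LYP-D3(BJ)/def2-SVP, in electronic energy in the gas phase, raises the barrier, counted from the separated molecules, by 3.1 kcal/mol. Its companion value for the whole step is a reaction energy in electronic energy between the separate, relaxed molecules of the two sides at ωB97M-V/def2-TZVP//B3LYP-D3(BJ)/def2-SVP in the gas phase that comes to -48.0 kcal/mol. The remaining level puts the saddle point at a 17.0 kcal/mol barrier in electronic energy above the separated molecules at ωB97X-D/def2-TZVP//B3LYP-D3(BJ)/def2-SVP in the gas phase. For this level, going from B3LYP-D3(BJ)/def2-SVP to ωB97X-D/def2-TZVP//B3LYP-D3(BJ)/def2-SVP, in electronic energy in the gas phase, raises the barrier, counted from the separated molecules, by 6.1 kcal/mol.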